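Start at the reactant end, with the scheme itself: `[F-:7].COc1ccc(C[S@@+:1](C)[CH3:3])cc1>>[F:7][CH3:3].COc1ccc(C[S:1]C)cc1`. On the left stand two partners. One is the fluoride ion, `[F-:7]`, with its negative charge on F7. The other is a sulfonium salt, `COc1ccc(C[S+:1](C)[CH3:3])cc1`, and its positive charge stands on the sulfur, labelled S1. Three carbon groups are attached to S1: two methyl groups and a benzyl group. The benzene ring of that benzyl group is a six-membered ring, and it carries a methoxy group para to the methylene. Only one of the two methyl groups takes part, the one whose carbon is labelled C3. The ring, the methoxy group, the methylene and the other methyl group are drawn the same on both sides of the arrow.

Reading across the arrow, the new bond F7-C3 forms and C3-S1 breaks. One bond is made, one bond is lost, and no other bond in the drawing changes. On the right stand fluoromethane, `CF`, and the neutral thioether `COc1ccc(CSC)cc1`, which keeps the benzyl group and the other methyl group on sulfur. An anion and a cation go in, and two neutral molecules come out. The step drawn here, read from left to right, is a bimolecular nucleophilic substitution at an onium salt by an anion. The path has a single stage.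

All of that can be read off the drawing. What it costs in energy cannot, and that is where the calculation comes in. First, the terms for everything that comes next. Read every energy as electronic energy at B3LYP-D3(BJ)/ma-def2-SVP (with p functions on hydrogen) in a conductor-like polarizable continuum model of acetonitrile unless the sentence names something else, and every barrier as measured from the complex of the two partners; the geometries were optimised in that medium too. Bond orders are Wiberg bond orders in the IAO basis.

The atoms to look at are F7, C3 and S1. At 2% of the stretch of the path in which the bonds change the electronic energy at B3LYP-D3(BJ)/ma-def2-SVP (with p functions on hydrogen) in a conductor-like polarizable continuum model of acetonitrile is 9.6 kcal/mol above the complex of the two partners, with F7-C3 at 2.36 Å (bond order 0.06), C3-S1 at 1.90 Å (0.92).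

Where does the transition state lie? The transition state is reached at 44% of the stretch of the path in which the bonds change.

How high does the energy stand there? The calculation gives a barrier in electronic energy above the complex of the two partners at B3LYP-D3(BJ)/ma-def2-SVP (with p functions on hydrogen) in a conductor-like polarizable continuum model of acetonitrile that comes to 21.5 kcal/mol. Right beside it stands a barrier in electronic energy above the complex of the two partners at ωB97M-V/def2-TZVP//B3LYP-D3(BJ)/ma-def2-SVP (with p functions on hydrogen) in a conductor-like polarizable continuum model of acetonitrile that comes to 24.4 kcal/mol.

How far have F7-C3 and C3-S1 changed at that point? At the transition state the two forming and breaking bonds stand, on average, at 42% of their change in bond order; under 40% counts as early and over 60% as late, so it is central; the per cent of the stretch measures something else, the place on the way.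

Next, look again at C3 and its links to F7 and S1. At 75% of the stretch of the path in which the bonds change the electronic energy at B3LYP-D3(BJ)/ma-def2-SVP (with p functions on hydrogen) in a conductor-like polarizable continuum model of acetonitrile is 10.9 kcal/mol above the complex of the two partners, with F7-C3 at 1.62 Å (bond order 0.67), C3-S1 at 2.56 Å (0.17). From the point at 75% of that stretch the energy has 16.5 kcal/mol yet to fall to the minimum at the product end of the path. The step has a reaction energy of -5.6 kcal/mol in electronic energy between the minima at the two ends of the path at B3LYP-D3(BJ)/ma-def2-SVP (with p functions on hydrogen) in a conductor-like polarizable continuum model of acetonitrile.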